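The bonds to be made and broken are named by the labelled atoms of the reaction as drawn: `FC(F)(F)[C:3]#[N+:8][O-:6].CO[C:4]1=[CH:1]CCC1=O>>CO[C@:4]12C(=O)CC[C@H:1]1[C:3](C(F)(F)F)=[N:8][O:6]2`. As drawn, from left to right, this step is a 1,3-dipolar cycloaddition of a nitrile oxide to an alkene.

Two bonds have to be made, C3-C1 and O6-C4. Nothing is broken outright in the drawing: C3-N8 drops to a double bond, C1-C4 drops to a single bond, and O6-N8 is drawn as a single bond on both sides of the arrow. The nitrile oxide contributes C3, N8 and O6. Its C3 is triple-bonded to N8 and bears the trifluoromethyl group, N8 has a formal positive charge, and O6 has a formal negative charge. The alkene is a ring of five carbons with its double bond, C1-C4, inside the ring. C4 bears a methoxy group and is bonded to the ketone carbon; C1 bears one hydrogen and a methylene group, and two methylene groups link it to that ketone carbon. The two ends of the double bond are therefore different. C3-C1 joins the carbon with the trifluoromethyl group to the end with the hydrogen, and O6-C4 joins the oxide oxygen to the end with the methoxy group. New in the product is a ring through C1, C3, N8, O6 and C4, fused to the carbocycle along C1-C4. C4 now bears O6 beside its methoxy group, C1 now bears C3 beside its hydrogen, and both are drawn as stereocentres. The formal charges are gone.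

Geometries from B3LYP-D3(BJ)/def2-SVP; on them electronic energies in the gas phase, barriers from the complex of the two partners. From the separated molecules this step's barrier at B3LYP-D3(BJ)/def2-SVP reads 1.7 kcal/mol; they first bind to a complex 6.5 kcal/mol below them, and from that complex the barriers here are counted. Keep basis-set superposition in mind: with a double-zeta basis, partners that sit close use each other's basis functions, so the complex and the saddle point both come out a few kcal/mol too low relative to the separated molecules. 8.2 kcal/mol at B3LYP-D3(BJ)/def2-SVP, 12.2 kcal/mol at ωB97M-V/def2-TZVP: this step's barrier moves by +4.0 kcal/mol between the two. Among the 1,474 steps of its class computed alike the median move is +2.7 kcal/mol; between +1.7 kcal/mol and +3.5 kcal/mol lie eight of ten: this step lies over the upper end of that span. In eight of ten or more of these steps the class's median, added to the barrier at B3LYP-D3(BJ)/def2-SVP, gave the barrier at ωB97M-V/def2-TZVP to within 1.0 kcal/mol: on a next step of the class computed alike allow for that much. For this step the sum did not come within the allowance: 10.9 kcal/mol, 1.3 kcal/mol from its barrier at ωB97M-V/def2-TZVP; taken as it is, the barrier at B3LYP-D3(BJ)/def2-SVP misses that at ωB97M-V/def2-TZVP by 4.0 kcal/mol; this step is itself among the 1,474 steps counted.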